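`CS[C:9]1=[C:2](C)[C@@:5]2(C(F)(F)F)[C:10](=O)[O:11][C@@H:6]1[CH:1]=[CH:7]2>>O=[C:10]=[O:11].CS[c:9]1[cH:6][cH:1][cH:7][c:5](C(F)(F)F)[c:2]1C`

`CS[C:9]1=[C:2](C)[C@:5]2(Cl)[C:10](=O)[O:11][C@H:6]1[CH:1]=[CH:7]2>>O=[C:10]=[O:11].CS[c:9]1[cH:6][cH:1][cH:7][c:5](Cl)[c:2]1C`

Each of the two reactions drawn here, read from left to right, is a retro-Diels-Alder loss of carbon dioxide from the bicyclic adduct of a 2-pyrone and an alkyne.

Common to both reactions is the bicyclic lactone skeleton. Its two bridgehead carbons are C5, bonded to C2, C7 and C10, and C6, bonded to C9, C1 and O11. Three bridges of two atoms each link them: the C2-C9 double bond, the C7-C1 double bond and the lactone unit, in which O11 is bonded to C10 and C10 also carries a carbonyl oxygen. C2 bears a methyl group, C9 a methylsulfanyl group, and C6 a hydrogen atom.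

Two bonds break in each reaction: C5-C10 and C6-O11. No new bond joins atoms that are apart in the reactant. O11-C10 rises to a double bond, and C10 with its two oxygen atoms leaves as carbon dioxide. The six carbons C1, C2, C5, C6, C7 and C9 stay bonded in one ring, drawn in the other product as a benzene ring that keeps the methyl and methylsulfanyl groups on C2 and C9.

The one group that is changed sits on C5: the trifluoromethyl member carries a trifluoromethyl group there, and the chloro member a chlorine atom. C5 is one end of the breaking bond C5-C10, and the group is attached directly to this reacting atom. C6, the carbon at the end of the other breaking bond, lies three ring bonds from C5 along either carbon path.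

Gaps of 1.0 kcal/mol or less are left uncalled; both members' barriers are counted from the reactant at its lowest located minimum; the geometries come from B3LYP-D3(BJ)/def2-SVP for both kinds of energy, the harmonic frequencies from the same level; the numbers compared are barriers at B3LYP-D3(BJ)/def2-SVP in the gas phase; for the free energies every molecule counts as an ideal gas at 1 atm and 298.15 K.

In electronic energy the calculation gives 16.3 kcal/mol for the trifluoromethyl member and 15.1 kcal/mol for the chloro member; the chloro member's is the lower by 1.2 kcal/mol.

The trifluoromethyl member's barrier stands at 14.2 kcal/mol and the chloro member's at 13.1 kcal/mol in free energy; the gap is 1.1 kcal/mol, and the lower barrier is the chloro member's.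

From electronic energy to free energy the trifluoromethyl member's barrier moves by -2.1 kcal/mol and the chloro member's by -2.0 kcal/mol; with its sign, as the chloro member's barrier less the trifluoromethyl member's, the gap reads -1.2 kcal/mol and then -1.1 kcal/mol: a move of 0.1 kcal/mol.

With 329 pairs of 247 reactions of this class counted, 1.9 kcal/mol is the median size of a barrier's move and 0.2 kcal/mol that of a gap's; eight of ten gaps move by 0.4 kcal/mol or less; of the 129 pairs whose gap is called in electronic energy, the order in free energy is the same in 103, the reverse in none and too close to call in 26; this pair is one of those counted.

As for a further pair of this class, the gap in electronic energy carries over to free energy as it is, within 0.4 kcal/mol in eight cases of ten; against a gap's 0.2 kcal/mol, a barrier's own median move is 1.9 kcal/mol: twice as much or more; these numbers are on the change of the kind of energy alone, not on how true the harmonic treatment is.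

The gap of this pair moves by 0.1 kcal/mol, which lies within the 0.4 kcal/mol that covers eight cases of ten; and the order stands: the lower barrier is the chloro member's in electronic energy and in free energy.

How often such an estimate holds was counted on some computed cases of the class; for further cases it may hold less often.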